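How high is the barrier to turning the methoxyphenyl ring against the fused bicycle in this molecule? The answer begins with the drawing: `C[O:3][c:6]1ccc[cH:5][c:7]1-[c:1]1[n:2]2[cH:10]c(-c3ccccc3)nc2s[cH:4]1`. The moving part is the bond C7-C1, which joins a six-membered ring to C1 of a bicycle built from fused five-membered rings, with sulfur in the ring that holds C1 and C4, and a phenyl group on the ring that carries H10. The motion is the passage of two linked aromatic rings through a common plane. Next to the axis, C5 bears a hydrogen, C6 bears a methoxy group, C4 bears a hydrogen and N2 belongs to a fused ring. The source of the coordinates and energies is OrbMol v2, a neural network potential. In the flat form C6 lines up with C4, and C5 with N2.

The forecaster read the drawing alone and reasoned that the outward bonds of five-membered rings splay apart, which held H10 further back than a six-membered ring would and left the contacts gentler than in an ortho-substituted biphenyl. In the passage through the plane, the forecaster placed O3 beside H4 and judged that contact tolerable, even mildly attractive, as that hydrogen seemed slightly acidic and the oxygen small. The methyl group, the forecaster thought, would stay in the plane of its ring and point toward the unsubstituted side. The main clash was placed on the other side, H5 against H10 across the edge at N2, moderately repulsive yet eased by the splay. Conjugation between the electron-rich aryl ring and the bicycle seemed to favour flattening and to offset part of that strain. The forecaster settled on a twisted minimum, less twisted than such a biphenyl, and a cheap passage through the plane, with little distortion beyond a slight opening of the angles at C1 and C7.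

The calculation answers in turn, beginning with the geometry along the path. The twist about C7-C1 moves from about 45° through 0° at the transition state to about 45°. For the twist at the start the guess, 45°, equals what was computed. At the transition state the torsion angle C6-C7-C1-N2 comes to 180°. C7-C1 passes from 1.47 Å through 1.48 Å at the transition state to 1.47 Å. The angle C7-C1-N2 passes from 120° in the first minimum to 124° at the transition state and to 120° in the second minimum. The contacts at the edges of the axis come next. Where C6 passes C4, O3···H4 closes to 2.08 Å at the transition state. Where C5 passes N2, H5···H10 closes to 1.74 Å in the transition state.

The energies follow along the same path. Counting starts at the starting minimum, with gas-phase electronic energy, if nothing else is said. The path demands a climb of 4.7 kcal/mol in electronic energy to the saddle point. One initial conformer stands behind the barrier. The guess of 3.0 kcal/mol for the barrier in electronic energy proved 1.7 kcal/mol too low. The same passage carries 5.6 kcal/mol as the free energy of activation at 298 K (Grimme's treatment of low modes). The potential was trained to match ωB97M-V/def2-TZVPD. The step then ends in a form drawn alike with the start. The end lies at 0.0 kcal/mol in electronic energy against the start, which counts as level. The free energy of the step at 298 K comes to 0.3 kcal/mol. Only this passage was computed, not the one that brings C6 past N2.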